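Can you walk me through this step, `C[Si](C)(C)C[n:4]1[n:5][c:2](C)[o:7][c:6]1=O>>C[Si](C)(C)C[N-:4][N+:5]#[C:2]C.O=[C:6]=[O:7]`, from the drawn structures onward?

Gladly, and we begin with what the drawing itself tells us. The reactant, `C[c:2]1[n:5][n:4](C[Si](C)(C)C)[c:6](=O)[o:7]1`, is a five-membered ring. Going round it we meet N4, N5, C2, O7 and C6. N4 carries a methylene group, and that methylene is joined to a silicon atom with three methyl groups on it. N5 is the ring neighbour of N4 and has no substituent. C2 carries a methyl group and sits between N5 and O7. C6 stands between O7 and N4 and carries the carbonyl oxygen.

Now compare the two sides. Two ring bonds break as drawn, C2-O7 and N4-C6. Those breaks free C6 with its two oxygens, O7 among them, and that fragment is carbon dioxide, `O=C=O`. What remains is the chain `C[Si](C)(C)C[N-:4][N+:5]#[C:2]C`, in which the methyl group stays on C2 and the silicon-bearing methylene stays on N4. In that chain C2 and N5 are joined by a triple bond, N5 carries a positive formal charge and N4 a negative one. As drawn, from left to right, this step is a loss of carbon dioxide from a 1,3,4-oxadiazol-2(3H)-one to a nitrile imine.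

Two conventions come in here. Throughout, energies are given in electronic energy at B3LYP-D3(BJ)/def2-SVP in the gas phase, unless something else is named, and a barrier is counted from the minimum at the reactant end of the path. Also, the bond orders are of Wiberg's kind, in the IAO basis and the charges are IAO charges. The path has a single stage.

The two bonds to watch are C2-O7 and N4-C6. Look at O7 on C2 and at C6 on N4: 2% into the stretch of the path in which the bonds change, the electronic energy at B3LYP-D3(BJ)/def2-SVP in the gas phase stands at 12.1 kcal/mol above the minimum at the reactant end of the path; C2-O7 is 1.52 Å long (bond order 0.95), N4-C6 is 1.38 Å long (1.11).

Where on the path does the transition state lie? The transition state lies at 52% of the stretch of the path in which the bonds change. The same two bonds, C2-O7 and N4-C6, are the ones to read there: 52% into the stretch of the path in which the bonds change, the electronic energy at B3LYP-D3(BJ)/def2-SVP in the gas phase stands at 55.0 kcal/mol above the minimum at the reactant end of the path; C2-O7 is 2.48 Å long (bond order 0.11), N4-C6 is 1.66 Å long (0.62).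

How high is the climb? The climb comes out as a 55.0 kcal/mol barrier in electronic energy above the minimum at the reactant end of the path at B3LYP-D3(BJ)/def2-SVP in the gas phase. Beside it stands a 60.7 kcal/mol barrier in electronic energy above the minimum at the reactant end of the path at ωB97M-V/def2-TZVP//B3LYP-D3(BJ)/def2-SVP in the gas phase.

How far have the bond changes come at that point? Judged by how far the bond changes have come at the transition state, 69% on average (under 40% early, over 60% late), the transition state is late; the per cent of the stretch says where it lies on the way, which is another measure.

And do C2-O7 and N4-C6 change together, or one after the other? Along the path N4-C6 lags behind C2-O7. In numbers, C2-O7 reaches half of its change at 26% of the stretch of the path in which the bonds change, and N4-C6 reaches half of its change at 54% of that stretch.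

Finally, the point at 52% of the stretch of the path in which the bonds change is not the path's end: its energy stands 11.4 kcal/mol above the minimum at the product end of the path. The calculation gives a reaction energy of 43.6 kcal/mol in electronic energy between the minima at the two ends of the path at B3LYP-D3(BJ)/def2-SVP in the gas phase.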